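`COc1cccc([NH2+:6][BH3-:5])c1.O=[C:8]=[O:7]`

Notes to self, amine borane plus carbon dioxide. Nitrogen N6 sits on an aryl ring that has a methoxy group meta to it, and N6 also holds two hydrogens, H6 among them, with a formal plus charge. Boron B5 is bonded to N6, holds three hydrogens, H5 among them, and has a formal minus charge. The partner is plain carbon dioxide, with C8 in the middle and O7 at one end.

The reaction as drawn: `COc1cccc([NH2+:6][BH3-:5])c1.O=[C:8]=[O:7]>>COc1cccc([NH:6][BH2:5])c1.O=[CH:8][OH:7]`.

The step drawn here, read from left to right, is a transfer of two hydrogens from an amine borane to carbon dioxide.

Reading the drawing, H6-N6 and B5-H5 break, H6-O7 and H5-C8 form, and C8-O7 drops to a single bond.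

The forecaster reasoned that boron carries the hydride and nitrogen the acidic proton. It thought the aryl ring would make H6 more acidic and would weaken the boron-nitrogen dative bond. The forecaster argued that moving two hydrogens at once and bending carbon dioxide should still cost a good deal. It expected a barrier somewhat under that of a plain ammonia borane. For the energy of the whole step, losing dihydrogen from the amine borane should be mildly downhill, and adding it to carbon dioxide should be mildly uphill. The forecaster also expected the aryl group to favour the aminoborane product. It concluded that the step should run downhill overall.

So how high is the climb?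

Energies are given in electronic energy at ωB97M-V/def2-TZVP//B3LYP-D3(BJ)/def2-SVP in the gas phase, unless something else is named, and a barrier is counted from the separated molecules.

The saddle point stands at a barrier of 20.9 kcal/mol in electronic energy above the separated molecules at ωB97M-V/def2-TZVP//B3LYP-D3(BJ)/def2-SVP in the gas phase.

The blind forecast of 33.0 kcal/mol for the barrier in electronic energy above the separated molecules at ωB97M-V/def2-TZVP//B3LYP-D3(BJ)/def2-SVP in the gas phase lies 12.1 kcal/mol over the calculated value.

A second start is the minimum where the two partners already sit together. From there the calculation has a barrier of 26.4 kcal/mol in electronic energy above the complex of the two partners at ωB97M-V/def2-TZVP//B3LYP-D3(BJ)/def2-SVP in the gas phase.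

The two zeros also stand apart at the level of the geometry. Counted from the complex of the two partners the barrier in electronic energy at B3LYP-D3(BJ)/def2-SVP in the gas phase is 7.5 kcal/mol higher than counted from the separated molecules. Keep basis-set superposition in mind: with a double-zeta basis, partners that sit close use each other's basis functions, so the complex and the saddle point both come out a few kcal/mol too low relative to the separated molecules.

Now the level of theory, one saddle point throughout.

Keeping the structures of the saddle point and of the minima on both sides as B3LYP-D3(BJ)/def2-SVP gave them, the barrier in electronic energy above the separated molecules in the gas phase is 13.3 kcal/mol at B3LYP-D3(BJ)/def2-SVP, 19.2 kcal/mol at M06-2X/def2-TZVP, 19.8 kcal/mol at ωB97X-D/6-311+G(d,p), 21.1 kcal/mol at ωB97X-D/def2-TZVP and 20.9 kcal/mol at ωB97M-V/def2-TZVP.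

Each of these can be read against the geometry's own level. In electronic energy in the gas phase, the change from B3LYP-D3(BJ)/def2-SVP to M06-2X/def2-TZVP//B3LYP-D3(BJ)/def2-SVP raises the barrier, counted from the separated molecules, by 5.9 kcal/mol. Next, in electronic energy in the gas phase, the change from B3LYP-D3(BJ)/def2-SVP to ωB97X-D/6-311+G(d,p)//B3LYP-D3(BJ)/def2-SVP raises the barrier, counted from the separated molecules, by 6.5 kcal/mol. Then, in electronic energy in the gas phase, the change from B3LYP-D3(BJ)/def2-SVP to ωB97X-D/def2-TZVP//B3LYP-D3(BJ)/def2-SVP raises the barrier, counted from the separated molecules, by 7.8 kcal/mol.

Where does the step lead?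

The step has a -4.4 kcal/mol reaction energy in electronic energy between the separate, relaxed molecules of the two sides at ωB97M-V/def2-TZVP//B3LYP-D3(BJ)/def2-SVP in the gas phase.

The blind forecast of -4.0 kcal/mol for the reaction energy in electronic energy between the separate, relaxed molecules of the two sides at ωB97M-V/def2-TZVP//B3LYP-D3(BJ)/def2-SVP in the gas phase lies 0.4 kcal/mol over the calculated value and counts as a hit.

The path shows a -0.7 kcal/mol reaction energy in electronic energy between the minima at the two ends of the path at ωB97M-V/def2-TZVP//B3LYP-D3(BJ)/def2-SVP in the gas phase.

The calculation also gives a -2.0 kcal/mol reaction energy in electronic energy between the minima at the two ends of the path at B3LYP-D3(BJ)/def2-SVP in the gas phase.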